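`C[SiH2:8][CH2:7]/[CH:3]=[CH:6]/c1ccc(F)cc1>>C[SiH2:8][C@H:6](c1ccc(F)cc1)[CH:3]=[CH2:7]`

`CO/[CH:6]=[CH:3]/[CH2:7][SiH2:8]C>>CO[C@H:6]([CH:3]=[CH2:7])[SiH2:8]C`

The two reactions drawn here belong to one class: read from left to right, each is a 1,3-silyl shift of an allylsilane.

Both reactions share one reacting frame. Silicon Si8, which carries a methyl group and two hydrogens, stands on the methylene carbon C7; C7 is joined to C3, and C3 is double-bonded to C6. In the 4-fluorophenyl member and the methoxy member alike, the Si8-C6 bond forms and the Si8-C7 bond breaks. C3-C6 drops to a single bond, and C7-C3 rises to a double bond.

The one group that is changed sits on C6, an atom that gains a bond in the reaction. In the 4-fluorophenyl member, C6 carries a benzene ring through a ring carbon, with fluorine at the ring position opposite that attachment. In the methoxy member, C6 carries an oxygen that bears a methyl group. None of the group's own bonds forms or breaks.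

Each product is an isomer of its reactant and is again an allylsilane. Its C6 is a stereocentre bearing hydrogen, the changed group, the silyl group through Si8, and a vinyl group made up of C3 and C7, with C7 now a terminal methylene carbon.

No lower barrier is named where the two lie within 1.0 kcal/mol; for either member a barrier is the height above the reactant at its lowest located minimum; the level B3LYP-D3(BJ)/def2-SVP and the gas phase apply to every barrier here; each structure is optimised at B3LYP-D3(BJ)/def2-SVP, and the harmonic frequencies are computed on it at the same level; the free energies are for 298.15 K, each molecule taken as an ideal gas at 1 atm.

In electronic energy the barrier is 47.9 kcal/mol for the 4-fluorophenyl member and 58.5 kcal/mol for the methoxy member; the gap is 10.6 kcal/mol, and the lower barrier is the 4-fluorophenyl member's.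

The barriers in free energy are 48.2 kcal/mol for the 4-fluorophenyl member and 58.3 kcal/mol for the methoxy member; between the two lies a gap of 10.1 kcal/mol, the 4-fluorophenyl member being the lower.

With the change of the kind of energy the 4-fluorophenyl member's barrier moves by +0.3 kcal/mol and the methoxy member's by -0.2 kcal/mol; with its sign, as the methoxy member's barrier less the 4-fluorophenyl member's, the gap reads +10.6 kcal/mol and then +10.1 kcal/mol: a move of 0.5 kcal/mol.

For the 257 pairs counted in this class, which 198 reactions make up, 0.4 kcal/mol is the median size of a barrier's move and 0.3 kcal/mol that of a gap's; eight of ten gaps move by 0.6 kcal/mol or less; counted over the 166 pairs whose gap is called in electronic energy: the same order in free energy in 153, the other order in none, too close to call in 13; this pair is among those counted.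

When a further pair of the class is taken up, take the gap in electronic energy as the estimate of the gap in free energy, usually to within 0.6 kcal/mol; against a gap's 0.3 kcal/mol, a barrier's own median move is 0.4 kcal/mol: more, but not twice as much; these numbers leave aside how near the harmonic treatment comes to the truth.

With 0.5 kcal/mol, the move of this pair's gap lies within the allowance of 0.6 kcal/mol; and the order stands: the lower barrier is the 4-fluorophenyl member's in electronic energy and in free energy.

How often such an estimate holds was counted on some computed cases of the class; for further cases it may hold less often.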